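Let us put both structures on the board and read them as drawn. The reactant is `C/[C:9](=[CH:3]\N)[NH:2][N:7]=O`. C9 carries a methyl group and is double-bonded to C3, and C3 bears an amino group and one hydrogen. C9 is also bonded to N2, which holds a hydrogen and is joined to N7, the nitrogen of the nitroso group. The product is `C[C:9]1([N:7]=O)[CH:3](N)[NH:2]1`. Here C9, C3 and N2 make a ring of three atoms, the nitroso group now sits on C9 beside the methyl group, and the amino group is still on C3.

So we can list what must happen. N2-C3 forms, which closes the small ring. C9-N7 forms, which puts the nitroso nitrogen on carbon. N2-N7 breaks. C9-C3 drops to a single bond. The reacting atoms N2, C3, C9 and N7 form a ring of four atoms at the transition state.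

What is open? How high is the barrier? Where on the path does the transition state lie? Does the ring closure at N2-C3 go along with the move of the nitroso group, or does one of them trail the other? And is there any pause on the way?

We need two conventions on the board. For the bonds, by bond order is meant the Wiberg bond order in the IAO basis, by charge the IAO charge. For the energies, the level is B3LYP-D3(BJ)/def2-SVP in the gas phase and the energies are given in electronic energy, unless something else is named; a barrier is counted from the minimum at the reactant end of the path.

Now we walk along the path from the reactant end. The thing to watch in the middle is N7, which sits between the nitrogen it is leaving and the carbon it is going to, while C3 waits across from N2. In the calculation, at 50% of the stretch of the path in which the bonds change the electronic energy at B3LYP-D3(BJ)/def2-SVP in the gas phase is 59.1 kcal/mol above the minimum at the reactant end of the path, with N2-C3 at 2.40 Å (bond order 0.13), C9-N7 at 1.66 Å (0.63), N2-N7 at 2.01 Å (0.54).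

Where is the top from here? As computed, the transition state lies at 54% of the stretch of the path in which the bonds change. The climb to that saddle point is a barrier in electronic energy above the minimum at the reactant end of the path at B3LYP-D3(BJ)/def2-SVP in the gas phase that comes to 60.2 kcal/mol. With the second functional on the same geometries we find a barrier in electronic energy above the minimum at the reactant end of the path at ωB97M-V/def2-TZVP//B3LYP-D3(BJ)/def2-SVP in the gas phase that comes to 61.4 kcal/mol.

Next, the question of sequence, and we begin with the two new bonds. For these two, along the path N2-C3 lags behind C9-N7. We put the same question to the breaking bond and the ring closure, and along the path N2-C3 lags behind N2-N7. To pin the ring closure to a place, N2-C3 is half changed at 70% of the stretch of the path in which the bonds change. As for a pause on the way, the path runs in one stage.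

What remains is the product end. There we look at the three-membered ring and at the distance between the two nitrogens that were once neighbours. The optimised path shows that at 99% of the stretch of the path in which the bonds change the electronic energy at B3LYP-D3(BJ)/def2-SVP in the gas phase is 25.5 kcal/mol above the minimum at the reactant end of the path, with N2-C3 at 1.47 Å (bond order 0.94), C9-N7 at 1.48 Å (0.98), N2-N7 at 2.53 Å (0.05).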